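In this case the forecaster had the two reacting structures, the list of bonds that change, the level of theory, the medium and the question put to it; it had no number from the calculation. What it could not see was how high the saddle point stands, how long the forming bonds are there, or where on the path that point lies.

As drawn, from left to right, this step is a 1,3-dipolar cycloaddition of a diazo compound to an alkyne.

Partner A is `C[CH:2]=[N+:6]=[N-:4]`, which bears C2, N4 and N6, and partner B is `[CH:7]#[C:9]B(OC)OC`, which bears C7 and C9. As drawn, C2 carries a methyl group and a hydrogen and is doubly bonded to N6, the middle nitrogen with the positive formal charge, while N4 at the far end has the negative formal charge. C9 carries a boron atom with two methoxy groups, and C7 carries a hydrogen. C7 and C9 are triply bonded in partner B and doubly bonded in the product. C2-C9 and N4-C7 are the two new bonds, and C2-N6 drops to a single bond. N6 and N4 are drawn doubly bonded on both sides, so only a computed bond order can speak to that bond. The drawn product is a five-membered ring of C2, C9, C7, N4 and N6.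

The forecaster reasoned that C2 would be the nucleophilic end of the dipole. It thought that the boron group would lower the empty orbital of the alkyne, with the two alkoxy groups on boron moderating that effect. It reasoned that placing the diazo carbon on the boron-bearing carbon would be a poor match to the orbital coefficients. From the activated alkyne and the mismatched orientation the forecaster inferred a figure for the barrier. The forecaster argued that boron on C9 would favour N4-C7, and that the nucleophilic C2 would favour C2-C9. It expected C2-C9 to be somewhat shorter than N4-C7 because the carbon-carbon interaction should be the stronger orbital match. The forecaster judged the transition state central, neither very early nor late.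

The calculation starts from the geometry of the saddle point, which has a single imaginary frequency of 439i cm-1. The path has a single stage. The motion across that point involves both contacts: of the stretching of the two forming bonds in the imaginary mode, C2-C9 makes up 52%.

Now the distances, beginning with the carbon-carbon contact. The transition state has C2-C9 at 2.33 Å at the transition state, to be read beside C2-C9 at 1.50 Å at the product end of the path. The blind forecast of 2.28 Å for C2-C9 at the transition state came out 0.05 Å too short, which counts as a hit.

On the nitrogen side of the ring, the optimised geometry has N4-C7 at 2.15 Å, to be read beside N4-C7 at 1.43 Å at the product end of the path. The blind forecast of 2.40 Å for N4-C7 at the transition state came out 0.25 Å too long. The expectation that C2-C9 would be shorter than N4-C7 does not hold: N4-C7 is the shorter contact.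

Distances alone leave open how far the electrons have moved, and bond orders speak to that. The bond orders are of Wiberg's kind, in the IAO basis and the charges are IAO charges, at B3LYP-D3(BJ)/def2-SVP. The two contacts carry a C2-C9 bond order of 0.28 at the transition state and an N4-C7 bond order of 0.34. The bonds of the two partners stand with a C2-N6 bond order of 1.31, a C9-C7 bond order of 2.50 and an N6-N4 bond order of 2.24. Measured against the whole path, C2-C9 has made 28% of its change in bond order, and N4-C7 has made 30% of its change in bond order. On average the two forming bonds stand at 29% of their change in bond order. N4-C7 and C2-C9 are about equally far along at the transition state, and the calculation assigns a synchronicity of 0.95 at the transition state. On the place of the saddle point along the path, the blind forecast that the transition state would be central does not hold: the saddle point is early.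

Which pair of frontier orbitals lies closest? The calculation places the HOMO of partner A at -5.7 eV at B3LYP-D3(BJ)/def2-SVP and the LUMO of partner B at -0.4 eV at B3LYP-D3(BJ)/def2-SVP. The opposite pairing has the HOMO of partner B at -7.7 eV at B3LYP-D3(BJ)/def2-SVP and the LUMO of partner A at -1.2 eV at B3LYP-D3(BJ)/def2-SVP. The gap from the HOMO of partner A to the LUMO of partner B at B3LYP-D3(BJ)/def2-SVP, 5.3 eV, is smaller than the gap from the HOMO of partner B to the LUMO of partner A at B3LYP-D3(BJ)/def2-SVP, 6.5 eV.

The question of height needs a convention. Energies are given in electronic energy at ωB97M-V/def2-TZVP//B3LYP-D3(BJ)/def2-SVP in the gas phase, unless something else is named, and a barrier is counted from the complex of the two partners. From one end of the path to the other, the step comes with a -49.7 kcal/mol reaction energy in electronic energy between the minima at the two ends of the path at ωB97M-V/def2-TZVP//B3LYP-D3(BJ)/def2-SVP in the gas phase. The medium is the next thing to ask about, and two continuum treatments speak to it. Going from the gas phase to the SMD (solvation model based on density) continuum model of toluene at B3LYP-D3(BJ)/def2-SVP, in electronic energy, moves the barrier, counted from the complex of the two partners, by 0.3 kcal/mol, which counts as about the same. Going from the gas phase to the SMD (solvation model based on density) continuum model of acetonitrile at B3LYP-D3(BJ)/def2-SVP, in electronic energy, moves the barrier, counted from the complex of the two partners, by 0.3 kcal/mol, which counts as about the same. The height itself remains, and several functionals can be compared on one set of structures. On the geometries optimised at B3LYP-D3(BJ)/def2-SVP, the saddle point's and those of the minima on both sides, the barrier in electronic energy above the complex of the two partners in the gas phase comes to 15.7 kcal/mol at B3LYP-D3(BJ)/def2-SVP, 14.0 kcal/mol at PBE0-D3(BJ)/def2-SVP, 18.2 kcal/mol at ωB97X-D/6-311+G(d,p), 18.2 kcal/mol at ωB97X-D/def2-SVP and 17.5 kcal/mol at ωB97M-V/def2-TZVP. The blind forecast of 17.0 kcal/mol for the barrier in electronic energy above the complex of the two partners at ωB97M-V/def2-TZVP//B3LYP-D3(BJ)/def2-SVP in the gas phase came out 0.5 kcal/mol too low, which counts as a hit.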